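Student: When I quote a barrier for this rearrangement, how far does the number depend on the level it is quoted at?

Tutor: Let us begin with the molecule, `CC12C[C:1](=O)[C:4](C)(O1)[CH:5]=[CH:3]2`. C1 is the carbonyl carbon of a ketone, with a methylene group on its other side. C4 is bonded to C1 and carries a methyl group and the bridging oxygen. C4 is also bonded to C5, and C5 is joined to C3 by the only carbon-carbon double bond of the molecule. C3 in turn is attached to the second bridgehead carbon, which bears the other methyl group and the same oxygen.

Now look at the product, `CC12C[C:1](=O)[CH:3]1[CH:5]=[C:4](C)O2`. The acyl carbon has changed its partner. C4-C1 breaks and C1-C3 forms, so the carbonyl group moves from one end of the three-carbon unit C4, C5, C3 to the other end. The double bond moves the opposite way: C5-C3 drops to a single bond and C4-C5 rises to a double bond. C4 keeps its methyl group and its oxygen and becomes part of an enol ether, while C1, C3, the bridgehead carbon and the methylene group now make up a four-membered ring with the ketone in it.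

At the saddle point the reacting atoms C1, C3, C5 and C4 form a ring of four atoms. That saddle point and the minima on both sides were optimised at B3LYP-D3(BJ)/def2-SVP; the other levels are single points on those geometries.

Two questions are open. What does going to each of the other levels do to the barrier? And how high is the barrier at each of them?

A convention comes before any energy: barriers are counted from the minimum at the reactant end of the path; unless something else is named they are given in electronic energy, in the gas phase, at B3LYP-D3(BJ)/def2-SVP.

The shifts come next, starting with the level that keeps the basis set of the optimisation. In the calculation, going from B3LYP-D3(BJ)/def2-SVP to B3LYP/def2-SVP//B3LYP-D3(BJ)/def2-SVP, in electronic energy in the gas phase, moves the barrier, counted from the minimum at the reactant end of the path, by 0.6 kcal/mol, which counts as about the same. For the remaining level, going from B3LYP-D3(BJ)/def2-SVP to M06-2X/def2-TZVP//B3LYP-D3(BJ)/def2-SVP, in electronic energy in the gas phase, raises the barrier, counted from the minimum at the reactant end of the path, by 4.0 kcal/mol.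

Now the heights themselves: with the saddle point and the minima on both sides kept as optimised at B3LYP-D3(BJ)/def2-SVP, the barrier in electronic energy above the minimum at the reactant end of the path in the gas phase comes to 52.7 kcal/mol at B3LYP-D3(BJ)/def2-SVP, 52.1 kcal/mol at B3LYP/def2-SVP and 56.7 kcal/mol at M06-2X/def2-TZVP.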